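How high is the barrier to turning this amide over? Here is the compound we were talking about: `[C:2](F)(F)(F)[C:5]([N:4]([CH3:7])[c:1]1[n:3](C)nc(C)c1C(c1ccccc1F)=O)=[O:6]`. The origin of both energies and geometries is OrbMol v2 (a neural network potential). Start at N4, which carries three groups: the methyl group C7, the carbonyl carbon C5 of a trifluoroacetyl group, and C1 of a pyrazole ring. The motion is a turn around the carbon-nitrogen bond in an N-aryl amide. C5-N4 is the axis; O6 and the trifluoromethyl carbon C2 sit on its carbon end, and C7 and C1 sit on its nitrogen end. The ring has neighbours on both sides of C1: N3 bears a methyl group, and the ring carbon on the other flank bears a benzoyl group, with a fluorine on the benzene ring beside the ketone. A further methyl group sits on the ring carbon beyond that.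

The drawing leaves several things open. Which group faces O6 at each end of the turn? How do C7 and C1 pass the carbonyl at the top? Does N4 stay in one plane? Does the axis stretch on the way up? Does the pyrazole ring swing on C1-N4 during the turn? And how far above the start does the finish lie?

At the outset C7 stands on the side of O6, and at the finish C1 does. At the top the torsion angle O6-C5-N4-C7 comes to 71°; it is about -5° at the outset and about 180° at the finish. The dihedral angle O6-C5-N4-C1 moves from about 175° at the outset to -70° at the top and to about 0° at the finish. At the top C7 and C1 straddle the carbonyl plane and lean toward O6. Now the bonds. At the top C5-N4 reads 1.43 Å; it is 1.36 Å at the outset and 1.37 Å at the finish. At the top the angle sum at N4 comes to about 345°; it is 360° at the outset and 360° at the finish. C5-O6 goes from 1.21 Å at the outset to 1.19 Å at the top and to 1.20 Å at the finish. C5-C2 stays at 1.55 Å throughout. The pyrazole ring has its own torsion to read. The tilt about C1-N4, counted from flat, goes from about 75° at the outset to about 60° at the top and to about 70° at the finish.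

Those are the shapes; now the energies. The zero is the starting form, in gas-phase electronic energy, if nothing else is said. The turn passes through a saddle point 18.5 kcal/mol above the start in electronic energy and carries a free energy barrier of 18.5 kcal/mol at 298 K and one atmosphere (Grimme's treatment of low modes). The path was followed from a single initial conformer. The step ends 2.1 kcal/mol above its start in electronic energy. In free energy at 298 K, end minus start is 1.9 kcal/mol. The finish form sits behind a return barrier of 16.4 kcal/mol in electronic energy. OrbMol v2 imitates ωB97M-V in def2-TZVPD. This note covers the path traced above. Only one of the two ways over the top was calculated.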